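`CO[C:5]1=[C:4](OC(F)(F)F)[C@H:8]2CC[C@@H:6]1[C:1]2=[O:7]`

Start at the bridge. The carbonyl carbon C1 carries O7 and is bonded to C8 and C6, and each of those two carbons bears one hydrogen. C8 is also bonded to C4, which bears the trifluoromethoxy group. C6 is also bonded to C5, which bears the methoxy group. A double bond joins C4 and C5, and a chain of two methylene groups links C6 with C8 as well.

Which bonds change when this molecule reacts? The step as drawn is `CO[C:5]1=[C:4](OC(F)(F)F)[C@H:8]2CC[C@@H:6]1[C:1]2=[O:7]>>CO[C:5]1=[CH:6]CC[CH:8]=[C:4]1OC(F)(F)F.[C-:1]#[O+:7]`.

As drawn, from left to right, this step is a cheletropic loss of carbon monoxide from a cyclic ketone to a diene.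

Reading across the arrow, C8-C1 breaks and C6-C1 breaks, and C1 leaves with O7 as carbon monoxide. C8-C4 rises to a double bond. C5-C6 rises to a double bond as well. C4-C5 drops to a single bond, and C1-O7 rises to a triple bond.

How high is the saddle point of this step? The level is ωB97M-V/def2-TZVP//B3LYP-D3(BJ)/def2-SVP in the gas phase and the energies are given in electronic energy, unless something else is named; a barrier is counted from the reactant at its lowest located minimum. For this loss of carbon monoxide, the calculation finds a barrier in electronic energy above the reactant at its lowest located minimum at ωB97M-V/def2-TZVP//B3LYP-D3(BJ)/def2-SVP in the gas phase that comes to 39.6 kcal/mol.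

Is that the only figure this saddle point can carry? The structures can stay exactly as they are while the energy is evaluated anew, and each evaluation yields its own number. The barrier in electronic energy above the reactant at its lowest located minimum in the gas phase, always with the saddle point and the minima on both sides as optimised at B3LYP-D3(BJ)/def2-SVP, comes to 36.6 kcal/mol at B3LYP-D3(BJ)/def2-SVP, 35.7 kcal/mol at B3LYP/6-31G(d), 35.0 kcal/mol at B3LYP-D3(BJ)/6-31G(d), 37.1 kcal/mol at M06-2X/def2-TZVP and 39.6 kcal/mol at ωB97M-V/def2-TZVP.

How large is each shift, counted against the level of the geometries themselves? Three shifts remain to be read, one at a time. For the first of them, in electronic energy in the gas phase, the change from B3LYP-D3(BJ)/def2-SVP to B3LYP/6-31G(d)//B3LYP-D3(BJ)/def2-SVP moves the barrier, counted from the reactant at its lowest located minimum, by 0.9 kcal/mol, which counts as about the same. Turning to the second, in electronic energy in the gas phase, the change from B3LYP-D3(BJ)/def2-SVP to B3LYP-D3(BJ)/6-31G(d)//B3LYP-D3(BJ)/def2-SVP lowers the barrier, counted from the reactant at its lowest located minimum, by 1.5 kcal/mol. For the third, in electronic energy in the gas phase, the change from B3LYP-D3(BJ)/def2-SVP to M06-2X/def2-TZVP//B3LYP-D3(BJ)/def2-SVP moves the barrier, counted from the reactant at its lowest located minimum, by 0.5 kcal/mol, which counts as about the same.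

Where does the step lead? One end of the path is the ketone `COC1=C(OC(F)(F)F)[C@H]2CC[C@@H]1C2=O`. The other end is the diene `COC1=CCCC=C1OC(F)(F)F` beside carbon monoxide, `[C-]#[O+]`.

The step has a reaction energy in electronic energy between the minima at the two ends of the path at B3LYP-D3(BJ)/def2-SVP in the gas phase that comes to 2.1 kcal/mol.

The step has a reaction energy in electronic energy between the minima at the two ends of the path at ωB97M-V/def2-TZVP//B3LYP-D3(BJ)/def2-SVP in the gas phase that comes to 0.5 kcal/mol.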